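Question: from the structures alone, what would one forecast for the loss of dihydrogen from `[CH3:7]/[N:9]=[C:8](\[NH2:6])C=O`, and what does the calculation give for the geometry, the look and the height of the transition state?

The forecaster's first thought was that the two departing hydrogens should leave in one cyclic movement across the chain from N6 over C8 and N9 to C7. The drawn structures set the frame for this. H7 sits on the methyl carbon C7, and H6 sits on the amino nitrogen N6. C7-H7 breaks, N6-H6 breaks, and H7-H6 forms, giving `[H]/[N:6]=[C:8](\C=O)[N:9]=[CH2:7]` and `[H][H]`. In the drawings C7-N9 rises to a double bond, N9-C8 drops to a single bond, and C8-N6 rises to a double bond. The formyl group on C8 is the same on both sides of the arrow. The reacting atoms C7, N9, C8, N6, H6 and H7 form a ring of six atoms at the transition state.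

The forecaster reasoned that two strong bonds to hydrogen would have to be largely given up while the bond between the two hydrogens would be only partly made. It reasoned that the lone pair on N6 would already be shared with the imine and the formyl group (a mistake, since the formyl group is cross-conjugated and only the imine shares that lone pair), so that the bond from N6 to H6 should resist the motion. The products were expected to lie well above the reactant, since the forecaster thought that nothing in them would pay for the two bonds given up. A step of this kind should have a high barrier, and its transition state should be displaced toward the products. Both hydrogens were expected to stand away from the atoms that carried them. The forecaster expected C7-H7 to be stretched clearly beyond its normal length. It expected N6-H6 to be stretched somewhat less in absolute terms, since bonds from nitrogen to hydrogen should start out shorter. For the height of the barrier the forecaster thought of other extrusions of dihydrogen in which no ring would be stabilised in return.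

Now the geometry. The carbon end starts with C7-H7 at 1.11 Å at the reactant end of the path, and the optimised saddle point has C7-H7 at 1.78 Å at the transition state. The forecast of 1.48 Å for C7-H7 was 0.30 Å too short. At the nitrogen end the calculation finds N6-H6 at 1.01 Å at the reactant end of the path and then N6-H6 at 1.50 Å at the transition state. On this second distance, the forecast of 1.38 Å for N6-H6 was 0.12 Å too short, which counts as a hit. Between the two hydrogens the saddle point shows H7-H6 at 0.91 Å, to be set beside H7-H6 at 0.76 Å at the product end of the path.

How far have the bonds come at that point? A word on the measure is needed here: the bond orders are of Wiberg's kind, in the IAO basis and the charges are IAO charges, at B3LYP-D3(BJ)/def2-SVP. For the bond at carbon, C7-H7 has covered 74% of the way to its product bond order at the transition state, and for the bond at nitrogen, N6-H6 has covered 66% of the way to its product bond order. For the new bond, H7-H6 has covered 59% of the way to its product bond order. Over all of them, the three forming and breaking bonds have made 66% of their change in bond order on average. The chain takes part as well, with a C7-N9 bond order of 1.59, an N9-C8 bond order of 1.29 and a C8-N6 bond order of 1.58. As to the course of the changes, along the path the bonds change in one stage. That leads to the position of the saddle point: the blind forecast that the transition state would be late holds: this is a late transition state.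

What remains is the energy. The convention is this: unless something else is named, an energy here is an electronic energy at ωB97M-V/def2-TZVP on geometries from B3LYP-D3(BJ)/def2-SVP in the gas phase, and a barrier is counted from the minimum at the reactant end of the path. The products are reached with a 43.9 kcal/mol reaction energy in electronic energy between the minima at the two ends of the path at ωB97M-V/def2-TZVP//B3LYP-D3(BJ)/def2-SVP in the gas phase. The climb to the saddle point comes out as a barrier of 66.4 kcal/mol in electronic energy above the minimum at the reactant end of the path at ωB97M-V/def2-TZVP//B3LYP-D3(BJ)/def2-SVP in the gas phase. The blind forecast of 62.0 kcal/mol for the barrier in electronic energy above the minimum at the reactant end of the path at ωB97M-V/def2-TZVP//B3LYP-D3(BJ)/def2-SVP in the gas phase was 4.4 kcal/mol too low.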